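`c1(C(NCc2ccc(F)cc2)=O)n[c:1](nc(O)c1O)[C:5]1([CH2:4][CH2:8][O:3][CH2:7][CH2:6]1)[N:2](C)C`

The moving part is the saturated ring C4-C8-O3-C7-C6-C5, drawn here within the whole molecule: `c1(C(NCc2ccc(F)cc2)=O)n[c:1](nc(O)c1O)[C:5]1([CH2:4][CH2:8][O:3][CH2:7][CH2:6]1)[N:2](C)C`. What happens here is a tetrahydropyran ring moving out of its chair. The ring holds one oxygen, O3, bonded to C7 and C8, and its other atoms are carbons. Four of these, C4, C6, C7 and C8, are methylene groups, while C5 carries two substituents. These are the dimethylamino nitrogen N2 and C1, a pyrimidine carbon lying between the two ring nitrogens of that aromatic ring, which also bears two hydroxy groups and a fluorobenzyl amide. Behind energies and coordinates stands a neural network potential, OrbMol v2. The drawing leaves two questions open. How do the two groups stand on C5? What shape does the ring reach? N2 on C5 is equatorial and C1 on C5 is axial in the starting chair. The path starts from this chair, which need not be the lower one. The potential approximates ωB97M-V/def2-TZVPD. From the chair the ring moves to a twist-boat. The total pucker of the ring goes from 0.56 Å in the chair to 0.57 Å at the saddle and to 0.78 Å in the twist-boat. How much energy does this step cost? Gas-phase electronic energy is meant, counted from the starting minimum. The path crosses a saddle point 9.6 kcal/mol above the start. One starting conformer underlies the barrier. Counted from the start, the final form is 5.2 kcal/mol higher. The profile also holds a barrier of 4.4 kcal/mol for the way back. The step stops before the inverted chair, which was not calculated.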